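Across `COC(=O)CC[CH2:3][N+:2]#[C-:5]>>COC(=O)CC[CH2:3][C:5]#[N:2]`, C3-C5 forms and C3-N2 breaks. The methylene carbon C3 starts out on N2 and ends up on C5, while N2 and C5 stay bonded to each other. In the reactant, N2 carries a formal positive charge and C5 a formal negative one; in the product, both are neutral. The ester group at the far end of the chain takes no part in these bond changes.

As drawn, from left to right, this step is a rearrangement of an isocyanide to a nitrile.

How high is the saddle point that separates the two ends? And how much does the quoted height depend on the kind of energy, the level of theory and the medium?

An energy needs its convention stated: barriers are counted from the reactant at its lowest located minimum; unless something else is named they are given in electronic energy, in the gas phase, at ωB97M-V/def2-TZVP//B3LYP-D3(BJ)/def2-SVP. On that footing, the calculation finds a barrier of 37.4 kcal/mol in electronic energy above the reactant at its lowest located minimum at ωB97M-V/def2-TZVP//B3LYP-D3(BJ)/def2-SVP in the gas phase.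

What does each further kind of energy make of this saddle point? With the zero-point energy included, the step has a barrier of 35.6 kcal/mol in electronic energy with zero-point energy above the reactant at its lowest located minimum at ωB97M-V/def2-TZVP//B3LYP-D3(BJ)/def2-SVP in the gas phase.

The enthalpy of activation is the heat content of the saddle point minus that of the reactant, with vibrational and thermal terms included. For this step, the enthalpy term comes out as a barrier of 35.5 kcal/mol in enthalpy above the reactant at its lowest located minimum at ωB97M-V/def2-TZVP//B3LYP-D3(BJ)/def2-SVP in the gas phase.

Free energy comes next, and the step shows a barrier of 35.6 kcal/mol in free energy (harmonic, 1 atm) above the reactant at its lowest located minimum at ωB97M-V/def2-TZVP//B3LYP-D3(BJ)/def2-SVP in the gas phase. A change of standard state brings a barrier of 35.6 kcal/mol in free energy (harmonic, 1 M) above the reactant at its lowest located minimum at ωB97M-V/def2-TZVP//B3LYP-D3(BJ)/def2-SVP in the gas phase. The Grimme treatment of the low modes brings a barrier of 35.6 kcal/mol in free energy (low modes after Grimme, 1 atm) above the reactant at its lowest located minimum at ωB97M-V/def2-TZVP//B3LYP-D3(BJ)/def2-SVP in the gas phase. Both choices at once bring a barrier of 35.6 kcal/mol in free energy (low modes after Grimme, 1 M) above the reactant at its lowest located minimum at ωB97M-V/def2-TZVP//B3LYP-D3(BJ)/def2-SVP in the gas phase.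

What do other levels of theory make of the same geometries? With the saddle point and the minima on both sides kept as optimised at B3LYP-D3(BJ)/def2-SVP, the barrier in electronic energy above the reactant at its lowest located minimum in the gas phase comes to 43.0 kcal/mol at B3LYP-D3(BJ)/def2-SVP, 39.7 kcal/mol at B3LYP-D3(BJ)/def2-TZVP, 38.4 kcal/mol at M06-2X/6-311+G(d,p), 38.7 kcal/mol at M06-2X/def2-TZVP and 37.4 kcal/mol at ωB97M-V/def2-TZVP.

How do these compare with the level that supplied the geometries? Going from B3LYP-D3(BJ)/def2-SVP to B3LYP-D3(BJ)/def2-TZVP//B3LYP-D3(BJ)/def2-SVP, in electronic energy in the gas phase, lowers the barrier, counted from the reactant at its lowest located minimum, by 3.3 kcal/mol. Going from B3LYP-D3(BJ)/def2-SVP to M06-2X/6-311+G(d,p)//B3LYP-D3(BJ)/def2-SVP, in electronic energy in the gas phase, lowers the barrier, counted from the reactant at its lowest located minimum, by 4.6 kcal/mol. Going from B3LYP-D3(BJ)/def2-SVP to M06-2X/def2-TZVP//B3LYP-D3(BJ)/def2-SVP, in electronic energy in the gas phase, lowers the barrier, counted from the reactant at its lowest located minimum, by 4.3 kcal/mol.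

What does a surrounding continuum do to the climb? Going from the gas phase to a conductor-like polarizable continuum model of acetonitrile at B3LYP-D3(BJ)/def2-SVP, in electronic energy, moves the barrier, counted from the reactant at its lowest located minimum, by 0.6 kcal/mol, which counts as about the same, and going from the gas phase to the SMD (solvation model based on density) continuum model of acetonitrile at B3LYP-D3(BJ)/def2-SVP, in electronic energy, moves the barrier, counted from the reactant at its lowest located minimum, by 0.0 kcal/mol, which counts as about the same. Going from the gas phase to a conductor-like polarizable continuum model of toluene at B3LYP-D3(BJ)/def2-SVP, in electronic energy, moves the barrier, counted from the reactant at its lowest located minimum, by 0.3 kcal/mol, which counts as about the same, and going from the gas phase to the SMD (solvation model based on density) continuum model of toluene at B3LYP-D3(BJ)/def2-SVP, in electronic energy, moves the barrier, counted from the reactant at its lowest located minimum, by 0.1 kcal/mol, which counts as about the same.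

Where does the step lead? The path ends with a reaction energy in electronic energy between the minima at the two ends of the path at B3LYP-D3(BJ)/def2-SVP in the gas phase that comes to -19.9 kcal/mol. The step has a reaction energy in electronic energy between the minima at the two ends of the path at ωB97M-V/def2-TZVP//B3LYP-D3(BJ)/def2-SVP in the gas phase that comes to -20.4 kcal/mol.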